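Note to self, read the drawing first: `CC[C:3]#[N+:7][CH2-:9].C1CC1[CH:1]=[CH2:8]>>CC[C:3]1=[N:7][CH2:9][C@@H:1](C2CC2)[CH2:8]1`. C3 carries an ethyl group and is triple-bonded to N7. N7 holds the formal plus charge and carries C9, a methylene end with the formal minus charge. On the alkene, C1 carries a cyclopropyl group and C8 is the bare methylene end. C3-C8 forms, and C9-C1 forms in the same step. C8-C1 drops to a single bond, and C3-N7 drops to a double bond. The product is a five-membered ring with one nitrogen in it.

The step drawn here, read from left to right, is a 1,3-dipolar cycloaddition of a nitrile ylide to an alkene.

One saddle point, several honest numbers, and I keep losing track of which is which. How high is this step? Which kind of energy is being quoted, and where does the count start?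

My reference convention comes first: what follows is electronic energy at ωB97M-V/def2-TZVP on geometries from B3LYP-D3(BJ)/def2-SVP in the gas phase, with each barrier counted from the separated molecules, wherever nothing else is named. On that footing the step has a barrier of 7.4 kcal/mol at ωB97M-V/def2-TZVP//B3LYP-D3(BJ)/def2-SVP in the gas phase, in electronic energy, above the separated molecules.

Now I go through the kinds of energy one at a time, keeping the same zero. With zero-point energy included, the step has a barrier of 8.4 kcal/mol at ωB97M-V/def2-TZVP//B3LYP-D3(BJ)/def2-SVP in the gas phase, in electronic energy with zero-point energy, above the separated molecules. The enthalpy of activation is the enthalpy difference between transition state and reactants: the electronic energy gap with the zero-point, thermal and pressure-volume terms added. For this step the enthalpy entry is a barrier of 8.0 kcal/mol at ωB97M-V/def2-TZVP//B3LYP-D3(BJ)/def2-SVP in the gas phase, in enthalpy, above the separated molecules.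

Free energy is next on my list. Here the step has a barrier of 20.2 kcal/mol at ωB97M-V/def2-TZVP//B3LYP-D3(BJ)/def2-SVP in the gas phase, in free energy (harmonic, 1 atm), above the separated molecules. At B3LYP-D3(BJ)/def2-SVP in the gas phase, free energy (harmonic, 1 atm) in place of electronic energy raises the barrier, counted from the separated molecules, by 12.8 kcal/mol. Treating the low modes separately gives a barrier of 21.1 kcal/mol at ωB97M-V/def2-TZVP//B3LYP-D3(BJ)/def2-SVP in the gas phase, in free energy (low modes after Grimme, 1 atm), above the separated molecules. A change of standard state gives a barrier of 18.3 kcal/mol at ωB97M-V/def2-TZVP//B3LYP-D3(BJ)/def2-SVP in the gas phase, in free energy (harmonic, 1 M), above the separated molecules. With that standard state and the low-mode treatment together, the entry is a barrier of 19.2 kcal/mol at ωB97M-V/def2-TZVP//B3LYP-D3(BJ)/def2-SVP in the gas phase, in free energy (low modes after Grimme, 1 M), above the separated molecules.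

Up to here every number has counted from the separated molecules. The two partners also form a complex, and that minimum at the reactant end of the path is another place to start. Counted from there, the step has a barrier of 11.9 kcal/mol at ωB97M-V/def2-TZVP//B3LYP-D3(BJ)/def2-SVP in the gas phase, in electronic energy, above the complex of the two partners. The free-energy entry from the same zero is a barrier of 14.4 kcal/mol at ωB97M-V/def2-TZVP//B3LYP-D3(BJ)/def2-SVP in the gas phase, in free energy (harmonic, 1 atm), above the complex of the two partners.

How far apart do the two zeros lie? Counted from the complex of the two partners the barrier in electronic energy at B3LYP-D3(BJ)/def2-SVP in the gas phase is 5.5 kcal/mol higher than counted from the separated molecules. One caution: in a basis of this size each partner borrows the other's basis functions once the two are close, which lowers the complex and the transition state by a few kcal/mol against the separated molecules (basis-set superposition).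

Last question: where does the step lead? The path ends with a -65.5 kcal/mol reaction energy at B3LYP-D3(BJ)/def2-SVP in the gas phase, in electronic energy, between the minima at the two ends of the path. The better-basis entry is a -73.3 kcal/mol reaction energy at ωB97M-V/def2-TZVP//B3LYP-D3(BJ)/def2-SVP in the gas phase, in electronic energy, between the minima at the two ends of the path.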